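Take `[CH2:7]=[CH:2][CH2:8][O:5][C:1](=[CH2:9])SC` and `[CH2:7]=[CH:2][CH2:8][O:5][C:1](=[CH2:9])C1CC1` as drawn. Each has a methylene end, C9, double-bonded to C1, with O5 also on C1, and an allyl chain runs from O5 through C8 and C2 to C7. The group that varies sits on C1: methylthio in one member, cyclopropyl in the other. What has to be known is how that position touches the reacting atoms. C1 is itself one of them: C9-C1 drops to a single bond and C1-O5 rises to a double bond, while C9-C7 forms, O5-C8 breaks, C2-C7 drops to a single bond and C2-C8 rises to a double bond. At the transition state the reacting atoms form a ring of six, a boat in both members.

What should the swap do to the barrier? The forecaster reasoned that the comparison would be almost purely electronic. The forecaster pictured cation-like character growing at O5 and C1. Groups on C1 that push electron density into that character should lower the barrier. Cyclopropyl might do this through its bent ring bonds. Methylthio should do it more strongly through the sulfur lone pair directly on C1. The forecaster expected the methylthio member to have the lower barrier. Cyclopropyl would narrow the gap by being a respectable donor itself.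

Unless something else is named, an energy here is an electronic energy at ωB97M-V/def2-TZVP on geometries from B3LYP-D3(BJ)/def2-SVP in the gas phase, and a barrier is counted from the reactant at its lowest located minimum. On the order of the two members, the blind forecast that the methylthio member would have the lower barrier holds: the barrier in electronic energy above the reactant at its lowest located minimum at ωB97M-V/def2-TZVP//B3LYP-D3(BJ)/def2-SVP in the gas phase for the cyclopropyl member, 33.7 kcal/mol, is higher than that for the methylthio member, 29.9 kcal/mol. The blind forecast of 2.0 kcal/mol for the gap by which the methylthio member would lie below the other, both barriers taken in electronic energy above the reactant at its lowest located minimum at ωB97M-V/def2-TZVP//B3LYP-D3(BJ)/def2-SVP in the gas phase, came out 1.8 kcal/mol too small, which counts as a hit. How does the effect read from one member to the other? The barrier in electronic energy above the reactant at its lowest located minimum at ωB97M-V/def2-TZVP//B3LYP-D3(BJ)/def2-SVP in the gas phase of the methylthio member lies 3.8 kcal/mol below that of the cyclopropyl member.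

A gap between two barriers names no bond. What has to be known next is how each transition state looks at the reacting atoms. By bond order is meant the Wiberg bond order in the IAO basis, by charge the IAO charge, at B3LYP-D3(BJ)/def2-SVP.

The group sits on C1, and C9 stands next to C1 at one end of the forming bond. How long is C9-C7 at each saddle point? In the calculation, C9-C7 at the transition state of the methylthio member, 2.52 Å, is longer than that bond at the transition state of the cyclopropyl member, 2.42 Å. Then comes the breaking bond O5-C8, along with the charges on the carbon atoms of the ring. The two members are about the same in the O5-C8 distance, the charge on C9, the charge on C8 and the charge on C7, all at the transition state. O5 itself remains to be checked. The optimised structures carry -0.42 e on O5 at the transition state of the methylthio member and -0.44 e on O5 at the transition state of the cyclopropyl member.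

How evenly do the two bonds change within each member? At the transition state of the methylthio member, O5-C8 is further along than C9-C7, and at the transition state of the cyclopropyl member, C9-C7 is less advanced than O5-C8. Where along the path does each saddle point stand? The transition state of the methylthio member is early, and the transition state of the cyclopropyl member is central. Where does the step end? For the whole step, the reaction energy in electronic energy between the separate, relaxed molecules of the two sides at ωB97M-V/def2-TZVP//B3LYP-D3(BJ)/def2-SVP in the gas phase for the methylthio member, -29.9 kcal/mol, is lower than that for the cyclopropyl member, -23.3 kcal/mol.

And the C9-C7 distance at the transition state: how does it go with the barrier?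

In this pair the lower barrier in electronic energy above the reactant at its lowest located minimum at ωB97M-V/def2-TZVP//B3LYP-D3(BJ)/def2-SVP in the gas phase goes with the longer C9-C7 distance at the transition state.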